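`C[C@:1]1(C(F)(F)C(F)(F)F)[CH:2]=[CH:6][CH2:8]1`

The bonds to be made and broken lie among four carbon atoms, C1, C2, C6 and C8, in `C[C@:1]1(C(F)(F)C(F)(F)F)[CH:2]=[CH:6][CH2:8]1>>C/[C:1](C(F)(F)C(F)(F)F)=[CH:2]/[CH:6]=[CH2:8]`. As drawn, from left to right, this step is an electrocyclic ring opening of a cyclobutene.

The reactant holds a ring of four carbon atoms. C1 is its quaternary centre: it is bonded to C2 and C8 within the ring and bears two substituents outside it, a methyl group and a pentafluoroethyl group. In the pentafluoroethyl group, a difluoromethylene carbon is attached directly to C1 and carries a trifluoromethyl group, which places all five fluorine atoms on the chain and none on a ring atom. Four different groups surround C1, and the drawing gives this stereocentre one definite configuration. C2 and C6 are the two alkene carbons of the ring, joined by the only double bond of the reactant, and each bears one hydrogen. C8 is the methylene carbon of the ring, bonded to C6 and C1, and bears two hydrogens.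

Four bonds of the ring take part in the change. C1-C8 breaks, and the ring is lost. C1-C2 rises to a double bond. C6-C8 rises to a double bond. C2-C6 drops to a single bond. The methyl group, the pentafluoroethyl group and every hydrogen stay on the carbon atoms that bear them in the reactant, which makes reactant and product isomers. The product is an open-chain diene: C1 is now an alkene carbon bearing the methyl and pentafluoroethyl groups, and C8 is a methylene end. As drawn, the methyl group and C6 stand on opposite sides of C1-C2.

B3LYP-D3(BJ)/def2-SVP, gas phase, for energies, geometries and harmonic frequencies alike; in this class one molecule passes through the saddle point, and both barriers count from the reactant at its lowest located minimum. The energy that vibrations keep at absolute zero, the zero-point energy, differs between starting point and saddle point: that difference is added. 35.7 kcal/mol in electronic energy, 33.6 kcal/mol with zero-point energy: a correction of -2.1 kcal/mol. Over 208 counted reactions of the class: a median of -1.8 kcal/mol, -2.1 kcal/mol to -1.6 kcal/mol for four in five. Among these reactions a correction of -1.8 kcal/mol brought the electronic barrier to the one with zero-point energy, within a margin of 0.3 kcal/mol, in at least four cases in five. Here: 35.7 kcal/mol less 1.8 kcal/mol leaves 33.9 kcal/mol, against 33.6 kcal/mol computed: 0.3 kcal/mol apart, inside the margin.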